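The question is how high the barrier of `CCC[C:8]1=[CH:2][C:4](C)(C)[S:1][CH:9]=[CH:7]1>>CCC/[C:8]([CH:2]=[C:4](C)C)=[CH:7]/[CH:9]=[S:1]` stands and what that number means. The reactant is a six-membered ring holding one sulfur atom. C4 carries two methyl groups and is bonded to S1 and C2. The propyl group sits on C8, which lies between C2 and C7, and S1 is also bonded to C9.

In the drawing, S1-C4 breaks. S1-C9, C4-C2 and C8-C7 each rise to a double bond, while C2-C8 and C7-C9 each drop to a single bond. The step drawn here, read from left to right, is a six-electron ring opening of a 2H-thiopyran, in which the bond from sulfur to the saturated ring carbon breaks, to an open-chain thiocarbonyl compound with a cis middle double bond.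

The forecaster reasoned that the carbon-sulfur pi bond of the product would be weak against the carbon-sulfur sigma bond lost on opening. It expected the open-chain isomer to sit above the ring. The two methyl groups on C4 should offset part of this cost once they stand on an alkene carbon. The forecaster reasoned that the weak carbon-sulfur sigma bond and those methyl groups would lower the barrier. It expected the uphill energy balance to make the transition state late and to raise the barrier again.

To put numbers on this, energies are given in electronic energy at ωB97M-V/def2-TZVP//B3LYP-D3(BJ)/def2-SVP in the gas phase and a barrier is counted from the reactant at its lowest located minimum, unless something else is named. The calculation gives a 31.2 kcal/mol barrier at ωB97M-V/def2-TZVP//B3LYP-D3(BJ)/def2-SVP in the gas phase, in electronic energy, above the reactant at its lowest located minimum. As for the height of this saddle point, the blind forecast of 27.0 kcal/mol for the barrier in electronic energy above the reactant at its lowest located minimum at ωB97M-V/def2-TZVP//B3LYP-D3(BJ)/def2-SVP in the gas phase came out 4.2 kcal/mol too low.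

That figure is only the first kind of energy. With zero-point energy included, the climb comes out as a 29.8 kcal/mol barrier at ωB97M-V/def2-TZVP//B3LYP-D3(BJ)/def2-SVP in the gas phase, in electronic energy with zero-point energy, above the reactant at its lowest located minimum. In enthalpy, the saddle point stands at a 29.9 kcal/mol barrier at ωB97M-V/def2-TZVP//B3LYP-D3(BJ)/def2-SVP in the gas phase, in enthalpy, above the reactant at its lowest located minimum.

The free energy of activation is the Gibbs energy of the saddle point minus the Gibbs energy of the reactant. Free energy then appears as a 29.3 kcal/mol barrier at ωB97M-V/def2-TZVP//B3LYP-D3(BJ)/def2-SVP in the gas phase, in free energy (harmonic, 1 atm), above the reactant at its lowest located minimum. The other standard state brings a 29.3 kcal/mol barrier at ωB97M-V/def2-TZVP//B3LYP-D3(BJ)/def2-SVP in the gas phase, in free energy (harmonic, 1 M), above the reactant at its lowest located minimum. Low modes treated after Grimme bring a 29.3 kcal/mol barrier at ωB97M-V/def2-TZVP//B3LYP-D3(BJ)/def2-SVP in the gas phase, in free energy (low modes after Grimme, 1 atm), above the reactant at its lowest located minimum. That treatment and that standard state in one figure give a 29.3 kcal/mol barrier at ωB97M-V/def2-TZVP//B3LYP-D3(BJ)/def2-SVP in the gas phase, in free energy (low modes after Grimme, 1 M), above the reactant at its lowest located minimum. For comparison, going from electronic energy to free energy (harmonic, 1 atm) at B3LYP-D3(BJ)/def2-SVP in the gas phase lowers the barrier, counted from the reactant at its lowest located minimum, by 1.9 kcal/mol.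

The functional and basis set can change while the structures stay fixed. Level after level on the same structures (the saddle point and the minima on both sides, from B3LYP-D3(BJ)/def2-SVP), the barrier in electronic energy above the reactant at its lowest located minimum in the gas phase reads 23.2 kcal/mol at B3LYP-D3(BJ)/def2-SVP, 21.1 kcal/mol at B3LYP/6-31G(d), 23.1 kcal/mol at B3LYP-D3(BJ)/def2-TZVP, 29.3 kcal/mol at ωB97X-D/def2-SVP and 31.2 kcal/mol at ωB97M-V/def2-TZVP. Measured against the geometry's own level, from B3LYP-D3(BJ)/def2-SVP to B3LYP/6-31G(d)//B3LYP-D3(BJ)/def2-SVP the barrier, counted from the reactant at its lowest located minimum, falls by 2.1 kcal/mol; both barriers are in electronic energy in the gas phase. The next comparison is with the larger basis: from B3LYP-D3(BJ)/def2-SVP to B3LYP-D3(BJ)/def2-TZVP//B3LYP-D3(BJ)/def2-SVP the barrier, counted from the reactant at its lowest located minimum, moves by 0.1 kcal/mol: the two values count as about the same; both barriers are in electronic energy in the gas phase. The last comparison is with the other functional: from B3LYP-D3(BJ)/def2-SVP to ωB97X-D/def2-SVP//B3LYP-D3(BJ)/def2-SVP the barrier, counted from the reactant at its lowest located minimum, rises by 6.1 kcal/mol; both barriers are in electronic energy in the gas phase.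

What remains is where the step leads. The opening has a reaction energy of 18.6 kcal/mol at ωB97M-V/def2-TZVP//B3LYP-D3(BJ)/def2-SVP in the gas phase, in electronic energy, between the reactant and the product, each at its lowest located minimum. The blind forecast of 12.0 kcal/mol for the reaction energy in electronic energy between the reactant and the product, each at its lowest located minimum at ωB97M-V/def2-TZVP//B3LYP-D3(BJ)/def2-SVP in the gas phase came out 6.6 kcal/mol too low. The path itself shows a reaction energy of 23.6 kcal/mol at ωB97M-V/def2-TZVP//B3LYP-D3(BJ)/def2-SVP in the gas phase, in electronic energy, between the minima at the two ends of the path. The same path carries a reaction energy of 17.7 kcal/mol at B3LYP-D3(BJ)/def2-SVP in the gas phase, in electronic energy, between the minima at the two ends of the path.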